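Notes to self on the double hydrogen transfer `C=[C:1]=[CH2:4].N[CH2:9][CH2:7]O>>C=[CH:1][CH3:4].N/[CH:9]=[CH:7]\O`. Start with what sits where. The hydrogen source is `N[CH2:9][CH2:7]O`: two neighbouring saturated carbons, C9 carrying the amino group and the hydrogen H9, C7 carrying the hydroxyl group and the hydrogen H7. The partner is `C=[C:1]=[CH2:4]`, three carbons in a row joined by two cumulated double bonds; C1 is the middle carbon and C4 is one of the methylene ends. The other methylene end keeps its double bond to C1 and is only a spectator.

The bond bookkeeping is short. C1-H9 forms and C4-H7 forms. H9-C9 breaks and H7-C7 breaks. C7-C9 rises to a double bond, and C4-C1 drops to a single bond. What comes out is `C=[CH:1][CH3:4]` and `N/[CH:9]=[CH:7]\O`. The reacting atoms C9, H9, C1, C4, H7 and C7 close a ring of six atoms at the transition state.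

What would one say from the drawings alone? The forecaster reasoned that a closed ring of reacting atoms needs to release no ions and no radicals, so it expected a single passage over one saddle point. The forecaster thought the amino group on C9 would make H9 hydride-like, so that its delivery to C1 should open the event. It expected the hydroxyl group to acidify H7, and it expected H7 to leave C7 afterwards as a proton toward C4. The forecaster judged the step to be moderately exothermic, so the saddle point should sit near the middle of the path. On the cost, the forecaster argued that stretching two strong bonds from carbon to hydrogen at once should be expensive, and it expected the two heteroatom groups and the middle carbon of the allene to bring that cost below the cost of an unactivated donor.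

Now the path itself. Conventions to keep straight: energies are given in electronic energy at B3LYP-D3(BJ)/def2-SVP in the gas phase, unless something else is named, and a barrier is counted from the complex of the two partners; bond orders are Wiberg bond orders in the IAO basis.

The thing to check on the way up is where the two hydrogens stand between their old and new carbons: at 27% of the stretch of the path in which the bonds change the electronic energy at B3LYP-D3(BJ)/def2-SVP in the gas phase is 35.1 kcal/mol above the complex of the two partners, with C4-H7 at 1.68 Å (bond order 0.14), C1-H9 at 1.71 Å (0.11), H7-C7 at 1.13 Å (0.80), H9-C9 at 1.12 Å (0.83).

Next I want the region of the top, with the same four bonds to look at. In the calculation, at 50% of that stretch the energy is 46.8 kcal/mol, with C4-H7 at 1.33 Å (bond order 0.53), C1-H9 at 1.44 Å (0.40), H7-C7 at 1.41 Å (0.41), H9-C9 at 1.31 Å (0.53).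

Where is the summit on this scale? The transition state comes at 48% of the stretch of the path in which the bonds change. On that location, the blind forecast that the transition state would be central holds: judged by how far the bond changes have come, the transition state is central.

For the sequence of the two transfers the midpoints of the bonds are what I have. On the C1 side, C1-H9 reaches half of its change at 53% of the stretch of the path in which the bonds change. On the C7 side, H7-C7 reaches half of its change at 47% of that stretch. The blind forecast that C1-H9 would change before H7-C7 along the path has the numbers leaning against it: they put H7-C7 ahead, though not by enough on every measure for a firm call.

As for the profile as a whole: the forecast that the path would run in one stage holds: the path runs in one stage.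

How high is the climb? The path's own summit corresponds to a 47.1 kcal/mol barrier in electronic energy above the complex of the two partners at B3LYP-D3(BJ)/def2-SVP in the gas phase. The single-point refinement on the same geometries yields a 54.7 kcal/mol barrier in electronic energy above the complex of the two partners at ωB97M-V/def2-TZVP//B3LYP-D3(BJ)/def2-SVP in the gas phase. Regarding the height, the blind forecast of 40.0 kcal/mol for the barrier in electronic energy above the complex of the two partners at B3LYP-D3(BJ)/def2-SVP in the gas phase lies 7.1 kcal/mol under the calculated value.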